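Which bonds change in this step, and what should I allow for on its barrier?

Good question. Start with the reaction as drawn, `COC(C[S:6][O:7][CH2:5][C:8]#[CH:9])OC>>COC(C[S@:6]([CH:9]=[C:8]=[CH2:5])=[O:7])OC`, and with what sits around the reacting atoms. S6 has two neighbours. One is O7. The other is a methylene group that leads on to a carbon bearing two methoxy groups, so a dimethyl acetal stands two carbons away from S6. O7 links S6 to C5, and C5 is a methylene carbon with two hydrogens. The other neighbour of C5 is C8, which carries no hydrogen and is joined by a triple bond to C9. C9 is the end of the alkyne and bears one hydrogen. So S6, O7, C5, C8 and C9 make an open chain of five atoms, with S6 at one end and C9 at the other.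

As drawn, from left to right, this step is a [2,3]-sigmatropic rearrangement of a propargylic sulfenate to an allenyl sulfoxide.

Now take the labels one by one. One bond forms: C9-S6, which joins the two ends of that chain. One bond breaks: C5-O7, which parts the oxygen from the methylene carbon. At the saddle point the reacting atoms form a ring of five atoms. Three further bonds change their order. C8-C5 rises to a double bond, O7-S6 rises to a double bond, and the triple bond C9-C8 drops to a double bond. New in the product is an allene running from C5 through C8 to C9, with C5 bearing two hydrogens and C9 bearing one. S6 now bears a terminal oxygen, O7, as well as C9 and the methylene group of the acetal side, and it is drawn with a defined configuration. The acetal side itself has no bond that changes.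

Geometries from B3LYP-D3(BJ)/def2-SVP; on them electronic energies in the gas phase, barriers from the reactant at its lowest located minimum.

Between M06-2X/def2-TZVP and ωB97M-V/def2-TZVP this step's barrier moves by -1.7 kcal/mol: from 25.0 kcal/mol to 23.3 kcal/mol.

Over 66 steps of the class, computed alike, that change has a median of -1.8 kcal/mol; its middle eight tenths run from -2.5 kcal/mol to -1.5 kcal/mol: this step lies inside that span.

What to allow for on a next step of this class computed alike: 0.7 kcal/mol around the barrier at M06-2X/def2-TZVP with the class's median added, as in eight of ten or more of these steps.

For this step too the sum came within the allowance: 23.2 kcal/mol, 0.1 kcal/mol from its barrier at ωB97M-V/def2-TZVP; with nothing added the two barriers lie 1.7 kcal/mol apart; this step is one of the 66 steps counted.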